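`N/[C:6]([C:1](=O)O)=[CH:4]/[O:8]O`

The bonds of this step change in a ring of four atoms at the saddle point, C1, C6, C4 and O8, and the step as drawn is `N/[C:6]([C:1](=O)O)=[CH:4]/[O:8]O>>O=[C:1](O)[O:8]O.N[C:6]#[CH:4]`. The bonds that change in this step: a carbon-oxygen bond forms, a carbon-carbon bond breaks, a carbon-oxygen bond breaks and a carbon-carbon double bond becomes a triple bond; the members of its class, steps that start from one molecule, drawn from a public data set and recomputed here, share this pattern. The sorting looks at the changing bonds and at which of them share an atom, at nothing beyond in the molecule; the members hold up to 10 non-hydrogen atoms. The reactant `N/[C:6](=[CH:4]/[O:8]O)[C:1](=O)O` is one open-chain molecule built on the double bond C6-C4. C6 carries the amino group and the carboxylic acid group, whose carbon is C1, with its carbonyl oxygen and hydroxyl group. C4 carries one hydrogen and the hydroperoxy group, attached through O8, and the outer oxygen of that group bears its own hydrogen. As drawn, C1 and O8 stand on one side of the double bond, with the amino group on the opposite side. In the step, C1-O8 forms between the carboxyl carbon and the inner peroxide oxygen, C1-C6 breaks and C4-O8 breaks. C6-C4 rises to a triple bond. One molecule gives two: in `O=[C:1](O)[O:8]O`, C1 bears the carbonyl oxygen, the hydroxyl group and, through the new bond, the hydroperoxy group; in `[CH:4]#[C:6]N`, the new triple bond joins C6, which bears the amino group, to C4, which bears a hydrogen. The two barriers told here count from the minimum at the reactant end of the path; in this class one molecule passes through the saddle point; all at B3LYP-D3(BJ)/def2-SVP in the gas phase, the geometries and harmonic frequencies too. Vibrations keep half a quantum each even at absolute zero: the zero-point energy; its change on the way to the saddle point goes into the barrier. The electronic barrier of this step, 82.3 kcal/mol, becomes 79.3 kcal/mol with zero-point energy: the correction amounts to -3.0 kcal/mol. 78 steps of the class are counted: their median correction is -3.4 kcal/mol, and four of five run from -4.2 kcal/mol to -2.4 kcal/mol; this step's correction lies inside that range. With only the electronic barrier of a further step in hand: take off 3.4 kcal/mol, keep 1.0 kcal/mol as margin; at least four of five counted steps lay inside. Here: 78.9 kcal/mol with the median correction, 79.3 kcal/mol by the calculation: 0.4 kcal/mol apart, inside the margin.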